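Begin with what the drawing settles, and ask of everything else what could settle it. In `C[N:4]([CH:5]=[O:1])[SiH:6](C)C` the nitrogen N4 carries three groups: a methyl group, a dimethylsilyl group through Si6, and the carbon C5, which bears one hydrogen and a double bond to O1. The reaction as drawn is `C[N:4]([CH:5]=[O:1])[SiH:6](C)C>>C/[N:4]=[CH:5]/[O:1][SiH:6](C)C`. Two bonds change at silicon: Si6-O1 forms and Si6-N4 breaks. In the same step N4-C5 rises to a double bond and C5-O1 drops to a single bond.

The second member, `C[N:4]([C:5](=[O:1])C(F)F)[SiH:6](C)C`, differs in one place: a difluoromethyl group stands on C5 where the first member has its hydrogen. Where does that group sit relative to the reacting atoms? C5 makes no bond to silicon, but it stands directly between N4 and O1, the two atoms that exchange Si6. The new group is attached to the atom between them.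

What should such a group do to the barrier? The forecaster reasoned that the difluoromethyl group would draw electron density away through the bonds. It expected weaker donation from the nitrogen lone pair into the carbonyl (mistakenly, since drawing density from the carbonyl carbon tends to strengthen that donation) and less resistance to moving toward the product form. It also expected N4 to be a poorer donor to silicon and Si6-N4 to be weaker already in the reactant. The forecaster thought that O1 would be a weaker donor too; it argued that weakening a breaking bond would still matter more than the loss on a bond only partly made. The forecaster concluded that the difluoromethyl member would have the lower barrier, and it guessed a figure for the gap.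

The level is ωB97M-V/def2-TZVP//B3LYP-D3(BJ)/def2-SVP in the gas phase and the energies are given in electronic energy, unless something else is named; a barrier is counted from the reactant at its lowest located minimum. The blind forecast that the difluoromethyl member would have the lower barrier holds: the barrier in electronic energy above the reactant at its lowest located minimum at ωB97M-V/def2-TZVP//B3LYP-D3(BJ)/def2-SVP in the gas phase for the hydrogen member, 17.6 kcal/mol, is higher than that for the difluoromethyl member, 16.4 kcal/mol. As for the size of the gap, the blind forecast of 2.0 kcal/mol for the gap by which the difluoromethyl member would lie below the other, both barriers taken in electronic energy above the reactant at its lowest located minimum at ωB97M-V/def2-TZVP//B3LYP-D3(BJ)/def2-SVP in the gas phase, came out 0.8 kcal/mol too large, which counts as a hit. From one member to the other, the barrier in electronic energy above the reactant at its lowest located minimum at ωB97M-V/def2-TZVP//B3LYP-D3(BJ)/def2-SVP in the gas phase of the difluoromethyl member lies 1.2 kcal/mol below that of the hydrogen member.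

The saddle point itself is the next thing to examine. What has to be known there? How far Si6-N4 has broken, how far Si6-O1 has formed, and what charge sits on Si6, N4 and O1 in each member. The charges are IAO charges and the bond orders are of Wiberg's kind, in the IAO basis, at B3LYP-D3(BJ)/def2-SVP. The two members are about the same in the share of its change in bond order that Si6-O1 has made, the share of its change in bond order that Si6-N4 has made, the charge on Si6, the charge on N4 and the charge on O1, all at the transition state. And where does the saddle point sit along the path? The transition state is central in both members.

That leaves the end of the step, where silicon sits on O1, as in `C/N=C(/O[SiH](C)C)C(F)F`. What energy separates each reactant from its product? The reaction energy in electronic energy between the separate, relaxed molecules of the two sides at ωB97M-V/def2-TZVP//B3LYP-D3(BJ)/def2-SVP in the gas phase for the hydrogen member, 2.5 kcal/mol, and that for the difluoromethyl member, 2.7 kcal/mol, are about the same.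

One check on the method is still open: what do the barriers come to at the level that gave the geometries? The barrier in electronic energy above the reactant at its lowest located minimum at B3LYP-D3(BJ)/def2-SVP in the gas phase for the hydrogen member, 20.0 kcal/mol, is higher than that for the difluoromethyl member, 18.4 kcal/mol.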